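`C[N+:8](C)(C)[N-:1][C:5](=[O:7])[C:6]1(C(=O)C(F)(F)F)CC1`

Take the bonds C6-N1, C6-C5 and N1-N8, the three that have to be made or broken, and find them in the reaction as you see it drawn: `C[N+:8](C)(C)[N-:1][C:5](=[O:7])[C:6]1(C(=O)C(F)(F)F)CC1>>C[N:8](C)C.O=C(C(F)(F)F)[C:6]1([N:1]=[C:5]=[O:7])CC1`. As drawn, from left to right, this step is a Curtius-type rearrangement of an N-acyl aminimide, the carbon group passing from the acyl carbon to nitrogen as the tertiary amine leaves. What is the reactant? It is one overall neutral molecule with two formal charges on neighbouring atoms: N8 bears three methyl groups and a plus charge, and N1, bonded to N8, bears a minus charge. N1 is also bonded to C5, a carbonyl carbon that holds O7 by a double bond. And what sits on C6? You find C5, a trifluoroacetyl group attached through its ketone carbon, and two methylene carbons that complete a three-membered ring with C6. Now go through the changes. C6-N1 forms. C6-C5 breaks. N1-N8 breaks, and N8 departs with its three methyl groups as trimethylamine, which carries no formal charge. What becomes of C5-N1? It is drawn single in the reactant and rises to a double bond in the product. How many molecules do you count on the right? Two: trimethylamine and an isocyanate, in which N1 is bonded to C6 and the atoms N1, C5 and O7 form a chain joined by two double bonds. As its zero a barrier has the reactant at its lowest located minimum; the level is B3LYP-D3(BJ)/def2-SVP throughout, and the kind of energy is electronic; nothing was optimised in a solvent model: the gas-phase geometries are kept, and the energy in such a model is computed on them as they are. This step has a barrier of 39.3 kcal/mol in the gas phase and one of 42.3 kcal/mol in a conductor-like polarizable continuum model of toluene; that makes a shift of +3.0 kcal/mol. Across the 33 steps counted in this class, the median of the shifts is +2.9 kcal/mol, and +2.3 kcal/mol to +3.2 kcal/mol is the span of eight in ten; this step, itself counted, lies within that span. As for a further step of this class, the barrier in the conductor-like model of toluene is estimated as the one in the gas phase plus 2.9 kcal/mol; the margin on that is 0.6 kcal/mol (so far does the span reach from its median); the margin tells how well the one medium's barrier can stand in for the other's, nothing on the continuum model's accuracy. Worked through for this step, 39.3 kcal/mol plus 2.9 kcal/mol equals 42.2 kcal/mol; the barrier computed in the conductor-like model of toluene is 42.3 kcal/mol, so that 0.1 kcal/mol lies between the two, inside the margin; had nothing been added, 3.0 kcal/mol would lie between the two.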